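`COC(OC)[C@H:8]([CH:3]=[CH2:7])[N+:9](C)(C)[O-:6]>>COC(OC)/[CH:8]=[CH:3]\[CH2:7][O:6][N:9](C)C`

`C[N+:9](C)([C@@H:8](c1ccccc1Cl)[CH:3]=[CH2:7])[O-:6]>>C[N:9](C)[O:6][CH2:7]/[CH:3]=[CH:8]\c1ccccc1Cl`

Taken from left to right as drawn, each of the two reactions is a [2,3]-Meisenheimer rearrangement of an allylic amine oxide.

One group is all that separates the two drawings: the dimethoxymethyl member has a dimethoxymethyl group on C8, a carbon bearing two methoxy groups, and the 2-chlorophenyl member has a benzene ring on C8, with chlorine on the ring carbon next to the point of attachment. On the left of each arrow stands an amine oxide: N9 has a formal plus charge and two methyl groups, O6 on it has a formal minus charge, and C8 joins N9 to a vinyl unit, with C3 double-bonded to the end carbon C7. On the right stands a compound with no formal charges, in which N9 is bonded through O6 to the methylene carbon C7, and the alkene lies between C3 and C8. The changes across the arrow are the same in both members. The C7-O6 bond forms and the C8-N9 bond breaks. C3-C8 rises to a double bond, and C7-C3 drops to a single bond. The changed group sits directly on C8 on both sides: on the left C8 holds it beside N9 and C3, and on the right it is a substituent on the alkene. On the right, C3 separates C8 from C7, the carbon that carries O6.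

For both members the reaction energy is taken between the reactant and the product, each at its lowest located minimum, right-hand side less left-hand side; neither the kind of energy nor the medium changes: each number is an electronic reaction energy in the gas phase; two reaction energies within 1.0 kcal/mol of each other are too close to call; otherwise the more negative one is named as the lower; reactants and products keep the structures optimised at B3LYP-D3(BJ)/def2-SVP, at whichever level their energy is computed.

Taken at B3LYP/def2-SVP, the reaction energy is -18.8 kcal/mol in the dimethoxymethyl member's case and -21.2 kcal/mol in the 2-chlorophenyl member's: the 2-chlorophenyl member is lower in reaction energy by 2.4 kcal/mol.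

At B3LYP-D3(BJ)/def2-SVP the dimethoxymethyl member shows a reaction energy of -16.1 kcal/mol, the 2-chlorophenyl member one of -17.0 kcal/mol; with a difference of 0.9 kcal/mol no lower member is named.

Run the 2-chlorophenyl member's reaction forwards and the dimethoxymethyl member's backwards, on paper: the energy of that exchange is the 2-chlorophenyl member's reaction energy less the dimethoxymethyl member's.

The shifts from B3LYP/def2-SVP to B3LYP-D3(BJ)/def2-SVP are +2.7 kcal/mol (the dimethoxymethyl member) and +4.2 kcal/mol (the 2-chlorophenyl member); the difference between the two changes by 1.5 kcal/mol, from -2.4 kcal/mol to -0.9 kcal/mol.

In this class, where 128 pairs of 81 reactions are counted, a reaction energy shifts by 2.2 kcal/mol in the median, a difference by 0.6 kcal/mol (sizes only); eight in ten differences change by 1.2 kcal/mol at most; 86 pairs can be ranked at B3LYP/def2-SVP, and at B3LYP-D3(BJ)/def2-SVP the ranking is unchanged in 72, reversed in none and lost, as too close, in 14; this pair was itself counted for the class.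

Given a further pair from this class, no correction is applied: the difference at B3LYP/def2-SVP is taken over at B3LYP-D3(BJ)/def2-SVP, and eight times out of ten that misses by 1.2 kcal/mol or less; in 72 of the 86 ranked pairs the lower member stays the same; single reaction energies are shifted at least twice as much, 2.2 kcal/mol against 0.6 kcal/mol in the median; what is measured is the change of level, not the error of either level.

Carried over unchanged, this pair's difference would be off by 1.5 kcal/mol, outside the 1.2 kcal/mol allowed; and a ranking is possible at B3LYP/def2-SVP (the 2-chlorophenyl member lower) but not at B3LYP-D3(BJ)/def2-SVP.

How often such an estimate holds was counted on some computed cases of the class; for further cases it may hold less often.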